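Let us begin with what the forecaster could see: the structures, the bonds that change, the level, the medium and the question asked. It could see no number from the calculation. We draw the step on the board: `COC(=O)[C:5]1=[C:9](F)[C@@H:2]2[CH:7]=[CH:10][C@H:1]1[CH2:3][CH2:4]2>>COC(=O)[c:5]1[c:9](F)[cH:2][cH:7][cH:10][cH:1]1.[CH2:3]=[CH2:4]`.

Reading the drawing, C1 and C2 are the bridgeheads. C3 is bonded to C1, C4 is bonded to C2, and C3 and C4 make up the saturated bridge. The ester group stands on C5 and the fluorine on C9. C5 is bonded to C1, and C9 is bonded to C2. Two bonds break, C2-C4 and C1-C3. The bridge leaves as ethylene, and the ring holding C1, C2, C5, C7, C9 and C10 ends up as the benzene ring of the product.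

The step drawn here, read from left to right, is a retro-Diels-Alder loss of an alkene from a bicyclooctadiene to an arene.

The forecaster expected a strongly downhill step, with a benzene ring gained and two molecules emerging from one. It reasoned that the transition state should therefore lie nearer the reactant than the product. It concluded that the transition state would be early, with the new ring not yet complete. The forecaster thought the ester group a better stabilizer of developing delocalization than the fluorine. It expected the ester-side bond C1-C3 to be stretched beyond C2-C4 at the transition state. The forecaster reasoned that both bonds would have to stretch past their normal lengths before the ring could pay anything back. It expected slight electronic help from the ester and the fluorine, and it guessed a barrier and two lengths accordingly.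

Now we turn to the calculation. Here the level is ωB97M-V/def2-TZVP//B3LYP-D3(BJ)/def2-SVP in the gas phase, energies are told in free energy (low modes after Grimme, 1 atm) and a barrier is measured from the reactant at its lowest located minimum, save where something else is named. The climb comes out as a barrier of 33.1 kcal/mol above the reactant at its lowest located minimum, in free energy (low modes after Grimme, 1 atm) at ωB97M-V/def2-TZVP//B3LYP-D3(BJ)/def2-SVP in the gas phase. The blind forecast of 34.0 kcal/mol for the barrier in free energy (low modes after Grimme, 1 atm) above the reactant at its lowest located minimum at ωB97M-V/def2-TZVP//B3LYP-D3(BJ)/def2-SVP in the gas phase proved 0.9 kcal/mol too high, which counts as a hit. For the step as a whole we have a reaction energy that comes to -12.7 kcal/mol between the separate, relaxed molecules of the two sides, in free energy (low modes after Grimme, 1 atm) at ωB97M-V/def2-TZVP//B3LYP-D3(BJ)/def2-SVP in the gas phase.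

Next we go to the geometry, starting from the bridge as drawn, with C2-C4 at 1.57 Å at the reactant end of the path and C1-C3 at 1.57 Å. The saddle point has a single imaginary frequency of 554i cm-1, and there we find C2-C4 at 2.14 Å at the transition state. The forecast of 2.16 Å for C2-C4 proved 0.02 Å too long, which counts as a hit. On the ester side of the bridge we find C1-C3 at 2.07 Å. The forecast of 2.26 Å for C1-C3 proved 0.19 Å too long. Side by side, C1-C3 at the transition state, 2.07 Å, is shorter than C2-C4, 2.14 Å. The forecast that C1-C3 would be stretched beyond C2-C4 does not hold.

Now we look at the electrons. Charges are IAO charges and bond orders are Wiberg bond orders in the IAO basis, at B3LYP-D3(BJ)/def2-SVP. The two breaking bonds stand at a C2-C4 bond order of 0.45 at the transition state and a C1-C3 bond order of 0.49. At C2 the ring shows a C2-C9 bond order of 1.20 and a C2-C7 bond order of 1.21. At C1 it shows a C5-C1 bond order of 1.16 and a C1-C10 bond order of 1.21. The two bonds drawn double in the ring stand at a C9-C5 bond order of 1.51 and a C10-C7 bond order of 1.66. The bridge carbons show a C3-C4 bond order of 1.43.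

For the charges on the bridge, we set C3 with a charge of -0.23 e at the reactant end of the path beside C3 with a charge of -0.28 e at the transition state. Its partner has C4 with a charge of -0.23 e at the reactant end of the path and C4 with a charge of -0.27 e at the transition state.

In the motion across the saddle point, C2-C4 makes up 45% of the stretching of the two breaking bonds in the imaginary mode, and C1-C3 makes up 55% of the stretching of the two breaking bonds in the imaginary mode. C2-C4 and C1-C3 are about equally far along at the transition state, and along the path the bonds change in one stage. Counting progress bond by bond, C2-C4 stands at 53% of its change in bond order at the transition state, and C1-C3 stands at 49% of its change in bond order. On average the two breaking bonds stand at 51% of their change in bond order. That brings us to the placement of the saddle point on the path: the blind forecast that the transition state would be early does not hold: the transition state is central.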